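Start with the groups at the reacting atoms, as the drawing gives them: `N/[CH:6]=[CH:8]\C[N:7]=[C:5]=O>>N[C@H:6]1[C:5](=O)[N:7]2C[C@H:8]21`. In this step, as in every member of its class, a carbon-carbon bond forms, a carbon-nitrogen bond forms, a carbon-carbon double bond becomes a single bond and a carbon-nitrogen double bond becomes a single bond; the members are steps that start from one molecule, all from a public data set and recomputed here. For the class it counts which bonds change and which of them share an atom, nothing else in the molecule; no member has more than 9 non-hydrogen atoms.

At one end of the alkene, C6 carries an amino group and a hydrogen. At the other end, C8 carries a hydrogen and the methylene that leads to N7. That methylene is the single link between the alkene and the isocyanate group, in which N7 is double-bonded to C5 and C5 is double-bonded to the oxygen. The alkene is drawn cis, with the amino group and the methylene on the same side of it, and the molecule carries no formal charges.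

Two bonds form between these two ends: the new C6-C5 bond joins the amino-bearing carbon to the isocyanate carbon, and the new C8-N7 bond joins the other alkene carbon to the isocyanate nitrogen. C6-C8 drops to a single bond, and N7-C5 drops to a single bond.

The product, `N[C@H:6]1[C:5](=O)[N:7]2C[C@@H:8]12`, is a bicyclic lactam: a four-membered ring of C5, C6, C8 and N7 shares the C8-N7 bond with a three-membered ring of C8, N7 and the methylene. C5 is now an amide carbonyl carbon between C6 and N7, N7 bears three carbons and no hydrogen, and C6 and C8 are both drawn as stereocentres, each with one hydrogen.

Gas phase, electronic energies, barriers from the minimum at the reactant end of the path; the geometries come from B3LYP-D3(BJ)/def2-SVP. At B3LYP-D3(BJ)/def2-SVP this step's barrier is 64.1 kcal/mol, at ωB97M-V/def2-TZVP 60.5 kcal/mol: a move by -3.6 kcal/mol. Over 91 steps of the class, computed alike, that change has a median of -2.8 kcal/mol; its middle eight tenths run from -6.6 kcal/mol to +1.3 kcal/mol: this step lies inside that span. The class moves by -2.8 kcal/mol in the median, by less than its allowance; on a single step the median may help or not; what carries over to a next step computed alike is the barrier at B3LYP-D3(BJ)/def2-SVP plus the class's median, with an allowance of 4.1 kcal/mol, as an estimate of the barrier at ωB97M-V/def2-TZVP: in the class itself that held for eight of ten or more of the steps. With nothing added this step's barriers at B3LYP-D3(BJ)/def2-SVP and at ωB97M-V/def2-TZVP lie 3.6 kcal/mol apart; the class's median added gives a sum of 61.3 kcal/mol, 0.8 kcal/mol away: within the allowance. This step belongs to the 91 steps counted.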